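Which number should I quote as the barrier when `N#Cc1cccc([C:8]2=[CH:9][CH2:1][S:2](=O)(=O)[CH2:5]2)c1` loses sulfur dioxide?

Start with the drawing. The reactant holds a five-membered ring with one sulfur atom, and that sulfur carries two oxygens. S2 sits between two methylene carbons, C1 and C5. C1 is bonded to C9, the hydrogen-bearing end of the ring double bond. C8, the other end of that double bond, is bonded to C5 and carries a benzene ring with a cyano group in the meta position. C1-S2 and C5-S2 break, which frees sulfur dioxide, `O=S=O`. C1-C9 rises to a double bond, C8-C5 rises to a double bond, and C9-C8 drops to a single bond, which leaves the diene `C=CC(=C)c1cccc(C#N)c1`.

The forecaster reasoned that breaking both carbon-sulfur bonds in one event should be costly. It reasoned that the electronic energy should also end clearly uphill, since strong bonds at sulfur would be traded for a diene and free sulfur dioxide. The forecaster expected the aryl conjugation to trim that climb slightly, and it thought the meta cyano group should barely shift either quantity.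

Now fix what is being counted: unless something else is named, an energy here is an electronic energy at ωB97M-V/def2-TZVP on geometries from B3LYP-D3(BJ)/def2-SVP in the gas phase, and a barrier is counted from the reactant at its lowest located minimum. One saddle point can be quoted in several kinds of energy, and we will take them in turn.

The bare electronic figure comes first, and the calculation finds a barrier in electronic energy above the reactant at its lowest located minimum at ωB97M-V/def2-TZVP//B3LYP-D3(BJ)/def2-SVP in the gas phase that comes to 33.2 kcal/mol. The blind forecast of 34.0 kcal/mol for the barrier in electronic energy above the reactant at its lowest located minimum at ωB97M-V/def2-TZVP//B3LYP-D3(BJ)/def2-SVP in the gas phase came out 0.8 kcal/mol too high, which counts as a hit. For the products, the computed result is a 17.6 kcal/mol reaction energy in electronic energy between the separate, relaxed molecules of the two sides at ωB97M-V/def2-TZVP//B3LYP-D3(BJ)/def2-SVP in the gas phase. The blind forecast of 19.0 kcal/mol for the reaction energy in electronic energy between the separate, relaxed molecules of the two sides at ωB97M-V/def2-TZVP//B3LYP-D3(BJ)/def2-SVP in the gas phase came out 1.4 kcal/mol too high, which counts as a hit.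

Back at the saddle point, the ladder continues with a barrier in electronic energy with zero-point energy above the reactant at its lowest located minimum at ωB97M-V/def2-TZVP//B3LYP-D3(BJ)/def2-SVP in the gas phase that comes to 31.3 kcal/mol. The next rung is a barrier in enthalpy above the reactant at its lowest located minimum at ωB97M-V/def2-TZVP//B3LYP-D3(BJ)/def2-SVP in the gas phase that comes to 31.6 kcal/mol. Then free energy enters, with a barrier in free energy (harmonic, 1 atm) above the reactant at its lowest located minimum at ωB97M-V/def2-TZVP//B3LYP-D3(BJ)/def2-SVP in the gas phase that comes to 30.9 kcal/mol. Handling the low modes differently is the following choice, and the calculation reports a barrier in free energy (low modes after Grimme, 1 atm) above the reactant at its lowest located minimum at ωB97M-V/def2-TZVP//B3LYP-D3(BJ)/def2-SVP in the gas phase that comes to 30.9 kcal/mol.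

The standard state of a free energy for a dissolved species is the reference concentration to which that free energy is referred, a part that the pressure plays for a gas.

With that reference changed, your final figure is a barrier in free energy (low modes after Grimme, 1 M) above the reactant at its lowest located minimum at ωB97M-V/def2-TZVP//B3LYP-D3(BJ)/def2-SVP in the gas phase that comes to 30.9 kcal/mol.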